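`COCC[C@:4]1([Cl:5])[N:1]=[N:3]1`

Note to self, reading the drawing: the reacting carbon C4 bears a chlorine, Cl5, and a chain of two methylene groups ending in a methoxy group, while the nitrogens N1 and N3 bear no substituent: `COCC[C@:4]1([Cl:5])[N:1]=[N:3]1>>COCC[C:4][Cl:5].[N:1]#[N:3]`. The step drawn here, read from left to right, is a loss of dinitrogen from a diazirine to a carbene. The reactant `COCC[C:4]1([Cl:5])[N:1]=[N:3]1` has one ring, made of three atoms: a carbon and two nitrogens. N1 and N3 are joined by a double bond as drawn, and each is also bonded to C4. The product side has two molecules. One is the carbene `COCC[C:4][Cl:5]`, with C4 as its carbene carbon and no formal charge. The other is dinitrogen, `[N:1]#[N:3]`, made of N1 and N3 alone. Two bonds break, C4-N1 and C4-N3, and that opens the ring and separates the two nitrogens from the carbon. N1-N3 rises to a triple bond. No bond appears between atoms that were unbonded in the reactant.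

Geometries, harmonic frequencies and energies are all computed at B3LYP-D3(BJ)/def2-SVP in the gas phase; throughout this class one molecule becomes two; each reaction energy is the difference between the separate, relaxed molecules of the two sides: what the product side has, less what the reactant side has; 298.15 K, every species an ideal gas at 1 atm. For this step the calculation gives a reaction energy of 14.0 kcal/mol in electronic energy and of -0.6 kcal/mol in free energy: its correction is -14.6 kcal/mol. The entropy term alone comes to -11.6 kcal/mol: two molecules move and turn freely where one did, and what was vibration is now free motion; the rest of the correction, -3.0 kcal/mol, is zero-point energy and thermal enthalpy. Leaving the class aside and counting all 8,144 computed steps in which one molecule becomes two, none larger than 24 non-hydrogen atoms, the correction has a median of -15.1 kcal/mol, and four in five lie between -17.1 kcal/mol and -13.3 kcal/mol; so a step of no known class is estimated by its electronic reaction energy less 15.1 kcal/mol, with 2.0 kcal/mol as the margin. That margin comes from the steps counted, most of which lose a small molecule, and does not hold for every class: many steps that split a molecule take off about 18 kcal/mol. Narrowed to this class (107 counted steps) the median correction is -14.3 kcal/mol and four in five fall between -14.8 kcal/mol and -12.9 kcal/mol; this step lies inside that range. To estimate the reaction energy in free energy of a further step of this class, take 14.3 kcal/mol off its electronic reaction energy and allow 1.4 kcal/mol (how far that range reaches from its median); such a margin covers the correction alone and says nothing of how accurate either reaction energy is. On this step the coarser rule gives -1.1 kcal/mol against -0.6 kcal/mol computed: 0.5 kcal/mol apart, inside the coarser rule's margin of 2.0 kcal/mol. Worked with the class's median, 14.0 kcal/mol less 14.3 kcal/mol comes to -0.3 kcal/mol, 0.3 kcal/mol from the computed -0.6 kcal/mol, inside the class's margin of 1.4 kcal/mol; here the class's rule comes nearer.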